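Look at what stands on and next to the reacting atoms in this reaction: `FC(F)(F)c1ccc([C:6](=[O:5])[N-:1][N+:4]#[C:7]c2ccccc2)cc1>>FC(F)(F)c1ccc(-[c:6]2[o:5][c:7](-c3ccccc3)[n:4][n:1]2)cc1`. The step drawn here, read from left to right, is a ring closure of an N-acyl nitrile imine to a 1,3,4-oxadiazole.

Start at C6, the carbonyl carbon. It carries O5 by a double bond, N1 by a single bond, and a benzene ring as its third neighbour. That ring bears a trifluoromethyl group, para to the ring carbon attached to C6. What about the other end of the chain? There C7 carries an unsubstituted phenyl ring and is tied to N4 by a triple bond. Between the two carbons stand the two nitrogens, joined to each other by a single bond. N1 holds the formal negative charge, N4 the formal positive charge, and the reactant as a whole is neutral. None of these four atoms, C6, N1, N4 or C7, bears a hydrogen.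

Which atoms have to meet? Count along the chain from O5 and you pass C6, N1, N4 and C7. O5 and C7 are its two ends, and C7-O5 is the one bond that forms. Does anything break? Nothing does: every link of the chain remains. The other changes are changes of bond order. C6-O5 drops to a single bond, N1-C6 gains double-bond character, and C7-N4, a triple bond in the reactant, is a double bond in the ring as you draw it.

What is new in the product? It is a neutral molecule with a five-membered ring of O5, C6, N1, N4 and C7, and its two aryl groups stand on C6 and C7.

Geometries from B3LYP-D3(BJ)/def2-SVP; on them electronic energies in the gas phase, barriers from the reactant at its lowest located minimum. From B3LYP-D3(BJ)/def2-SVP to B3LYP-D3(BJ)/def2-TZVP this step's barrier goes from 6.7 kcal/mol to 6.6 kcal/mol: by -0.1 kcal/mol. Over 97 steps of the class, computed alike, that change has a median of -0.2 kcal/mol; its middle eight tenths run from -0.9 kcal/mol to -0.1 kcal/mol: this step lies at the upper edge of that span. The class's median move, -0.2 kcal/mol, is small: what counts on a next step of this class computed alike is the allowance: the barrier at B3LYP-D3(BJ)/def2-SVP with the median added came within 0.7 kcal/mol of the barrier at B3LYP-D3(BJ)/def2-TZVP in eight of ten or more of these steps. This step's own sum, 6.5 kcal/mol, misses its barrier at B3LYP-D3(BJ)/def2-TZVP by 0.1 kcal/mol: within the allowance; taken as it is, the barrier at B3LYP-D3(BJ)/def2-SVP misses that at B3LYP-D3(BJ)/def2-TZVP by 0.1 kcal/mol; this step is itself among the 97 steps counted.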